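`CN(C)c1c[c:9]([CH3:7])[c:5](-[c:10]2[c:3]([O:1]C)ccc(C3=Nc4c(C(C)(C)C)nn(CCO)c4C(=O)NC3)[cH:4]2)[cH:8]n1`

The bond C10-C5 is the part that moves, and it joins a benzene ring to a pyridine ring: `CN(C)c1c[c:9]([CH3:7])[c:5](-[c:10]2[c:3]([O:1]C)ccc(C3=Nc4c(C(C)(C)C)nn(CCO)c4C(=O)NC3)[cH:4]2)[cH:8]n1`. What happens here is a rotation about the bond between two aromatic rings, by way of the flat form. C10 belongs to the benzene ring and C5 to the pyridine ring, whose nitrogen is bonded to C8 and to a carbon carrying a dimethylamino group. We ran OrbMol v2, a neural network potential. The benzene carbon bonded to C4 carries the imine carbon of a seven-membered ring, which holds an amide and is fused to a pyrazole bearing a tert-butyl group and a hydroxyethyl chain. Next to the axis, C4 bears a hydrogen, C3 bears a methoxy group, C8 bears a hydrogen and C9 bears a methyl group. O1 is the oxygen of the methoxy group, and H7 is one hydrogen of the methyl group. The drawing leaves several matters open. Which atoms pass each other as the rings enter one plane? How far from that plane do the rings rest at either end? How near do the atoms on each edge come? Do the axis and the angle at C5 give way? How high is the barrier, and do the ends differ? A second flat form, C3 beside C9, was left out. At the saddle point C3 faces C8 and C4 faces C9. The twist of one ring against the other reads 0° at the saddle point, against about 70° before the turn and about 65° after the turn. The torsion C3-C10-C5-C9 is 180° at the saddle point. On the edge where C3 faces C8, the closest contact at the saddle point is O1···H8 at 1.94 Å. On the edge where C4 faces C9, the closest contact at the saddle point is H4···H7 at 1.90 Å. C10-C5 goes from 1.49 Å before the turn to 1.51 Å at the saddle point and to 1.49 Å after the turn. Before the turn the angle C10-C5-C9 is 122°, at the saddle point 126°, after the turn 123°. The energies complete the walk. The zero is the starting form, the scale gas-phase electronic energy. The path crosses a saddle point 12.5 kcal/mol above the start. Only one starting conformer was followed. 0.3 kcal/mol parts the two ends, which count as level. The potential's model is ωB97M-V/def2-TZVPD.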